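The bonds of this step change within a ring of six reacting atoms at the saddle point, in the reaction `[H]/[N:1]=[CH:7]/C.C#[C:3][CH2:4][NH:2]CC>>CC[N:2]=[CH2:4].C#[C:3][CH:7](C)[NH2:1]`. The bonds that change in this step: a carbon-carbon bond forms, a hydrogen-nitrogen bond forms, a carbon-carbon bond breaks, a hydrogen-nitrogen bond breaks, a carbon-nitrogen single bond becomes a double bond and a carbon-nitrogen double bond becomes a single bond; the members of its class, steps that start from two molecules, drawn from a public data set and recomputed here, share this pattern. The sorting looks at the changing bonds and at which of them share an atom, at nothing beyond in the molecules; the members hold up to 10 non-hydrogen atoms. At the saddle point the ring runs through N1, C7, C3, C4, N2 and H2. The first molecule, `[H]/[N:1]=[CH:7]/C`, is the imine of acetaldehyde: N1 is doubly bonded to C7 and bears one hydrogen, while C7 bears a methyl group and one hydrogen. The second molecule, `C#[C:3][CH2:4][NH:2]CC`, is a secondary amine: N2 bears H2 and an ethyl group and is joined to the methylene carbon C4. C4 is joined in turn to C3, the inner carbon of a terminal alkyne. Between carbons, C7-C3 forms and C3-C4 breaks. At the hydrogen, N1-H2 forms and H2-N2 breaks. Between carbon and nitrogen, C7-N1 drops to a single bond and C4-N2 rises to a double bond. Two new molecules result. In the primary amine `C#[C:3][CH:7](C)[NH2:1]`, C7 bears the alkyne, a methyl group, one hydrogen and an amino group, whose nitrogen N1 carries two hydrogens. In the imine `CC[N:2]=[CH2:4]`, C4 is a methylene end doubly bonded to N2, which bears the ethyl group and no hydrogen. The two barriers told here count from the separated molecules; in this class two molecules meet at the saddle point; all at B3LYP-D3(BJ)/def2-SVP, geometries and harmonic frequencies too, as ideal gases at 298.15 K and 1 atm each. To reach a free energy of activation the electronic barrier is corrected for zero-point energy, for thermal enthalpy and, through minus the temperature times its change, for entropy. This step's barrier is 42.7 kcal/mol in electronic energy and 53.0 kcal/mol in free energy: a correction of +10.3 kcal/mol. +13.1 kcal/mol is the entropy term by itself: where two molecules moved and turned freely, one unit does so at the saddle point, and the rest has become vibration. +10.5 kcal/mol is the median correction over 91 of the class's steps, and +8.4 kcal/mol to +11.7 kcal/mol holds four in five of them; the step told here lies inside that range. The rule to carry over: electronic barrier plus 10.5 kcal/mol gives the barrier in free energy, within 2.1 kcal/mol for at least four in five counted steps. The rule's answer for this step is 53.2 kcal/mol, the calculated barrier 53.0 kcal/mol; they part by 0.2 kcal/mol: inside the margin. On the same geometries the more reliable ωB97M-V/def2-TZVP gives this step an electronic barrier of 56.9 kcal/mol.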